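Next to the reacting atoms of the step `[BH3-:7][NH3+:9].FC(F)(F)c1ccc([N:5]=[CH2:8])cc1>>[BH2:7][NH2:9].FC(F)(F)c1ccc([NH:5][CH3:8])cc1` stand a benzene ring on N5, with a trifluoromethyl group para to that nitrogen, and hydrogens alone on B7 and N9. As drawn, from left to right, this step is a transfer of two hydrogens from an amine borane to an imine. The amine borane `[BH3-:7][NH3+:9]` is a neutral molecule drawn with a negative formal charge on B7 and a positive formal charge on N9. Each of these two atoms bears three hydrogens, with H7 among those on B7 and H9 among those on N9. The imine `[CH2:8]=[N:5]c1ccc(C(F)(F)F)cc1` has a double bond between C8 and N5, and C8 is a methylene end with two hydrogens. The product side also holds two molecules. In `[BH2:7][NH2:9]`, B7 and N9 are drawn joined by a single bond, each with two hydrogens and neither with a formal charge. In the amine `[CH3:8][NH:5]c1ccc(C(F)(F)F)cc1`, N5 bears the former H9, the ring and C8, and C8 is a methyl group with the former H7 as its third hydrogen. H7 passes from B7 to C8: B7-H7 breaks and H7-C8 forms. H9 passes from N9 to N5: H9-N9 breaks and H9-N5 forms. C8-N5 drops to a single bond. Each reaction energy is taken between the separate, relaxed molecules of the two sides; electronic energies in the gas phase are used throughout; one set of geometries, optimised at B3LYP-D3(BJ)/def2-SVP, serves both levels. This step's reaction energy reads -37.5 kcal/mol at B3LYP-D3(BJ)/def2-SVP and -35.9 kcal/mol at B3LYP-D3(BJ)/def2-TZVP; the shift is +1.6 kcal/mol. In this class, with 127 steps counted, the same change of level shifts the reaction energy by +1.1 kcal/mol in the median, by +0.5 kcal/mol to +1.8 kcal/mol in eight of ten; among those counted, this step lies inside that span. Given a further step of the class, add 1.1 kcal/mol to its reaction energy at B3LYP-D3(BJ)/def2-SVP to estimate the one at B3LYP-D3(BJ)/def2-TZVP, usually to within 0.7 kcal/mol, that span's farthest reach from its median; the margin tells how well the one level can stand in for the other in this class, not how accurate either is. For this step the rule yields -37.5 kcal/mol plus 1.1 kcal/mol, that is -36.4 kcal/mol; the value computed at B3LYP-D3(BJ)/def2-TZVP is -35.9 kcal/mol; the difference, 0.5 kcal/mol, is inside the margin.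

How often such an estimate holds was counted on some computed cases of the class; for further cases it may hold less often.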